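Two bonds have to be made in `C/[CH:2]=[CH:1]/[CH:9]=[CH:5]/COC/[CH:7]=[CH:4]/C(F)(F)F>>C[C@@H:2]1[CH:1]=[CH:9][C@@H:5]2COC[C@@H:7]2[C@H:4]1C(F)(F)F`: C2-C4 and C5-C7. As drawn, from left to right, this step is an intramolecular Diels-Alder reaction.

What is the molecule on the left? It is an open-chain ether. On one side of the oxygen, a methylene group leads to C5, the end of a conjugated diene that runs through C9 and C1 to C2. On the other side, a second methylene group leads to C7, which is double-bonded to C4.

What sits at the reacting atoms? C2 bears a methyl group and C4 a trifluoromethyl group. C5 and C7 each bear one of the two methylene groups of the tether, and all four atoms carry one hydrogen each.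

What is the molecule on the right? It is a bicyclic ether: a six-membered carbon ring fused to a five-membered ring that holds the oxygen. The two rings share the new bond C5-C7, and the new bond C2-C4 closes the carbon ring.

Does any bond break? None between the labelled atoms does. C2-C1 drops to a single bond, as do C9-C5 and C4-C7, and C1-C9 rises to a double bond. In the product as drawn, C2, C4, C5 and C7 are stereocentres.

By reaction energy is meant the difference between the reactant and the product, each at its lowest located minimum; all energies are electronic energies in the gas phase; both levels are run on one set of geometries, from B3LYP-D3(BJ)/def2-SVP. The reaction energy of this step is -27.4 kcal/mol at B3LYP/def2-SVP, -34.3 kcal/mol at B3LYP-D3(BJ)/def2-SVP; the shift is -6.9 kcal/mol. Within the class, over 360 counted steps, the shift has a median of -5.7 kcal/mol, eight of ten from -7.7 kcal/mol to -2.5 kcal/mol; this step is among those counted and lies inside that span. As to a further step of the class, the reaction energy at B3LYP-D3(BJ)/def2-SVP is estimated as the one at B3LYP/def2-SVP less 5.7 kcal/mol; the margin is 3.2 kcal/mol (how far the span above reaches from its median); such a margin covers the move from one level to the other and says nothing of the error left at the second. Worked on this step, -27.4 kcal/mol less 5.7 kcal/mol makes -33.1 kcal/mol, where B3LYP-D3(BJ)/def2-SVP gives -34.3 kcal/mol; 1.2 kcal/mol apart, inside the margin.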